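`C[N+:5]([B-:4](F)(F)[CH2:3][C:6](c1c(F)c(F)c(F)c(F)c1F)=[CH2:1])=[CH2:9]`

Question: what does replacing the 3-cyanophenyl group on C6 by a pentafluorophenyl group do to the barrier and the transition state of this rearrangement?

In both reactions the reacting frame stays the same: the boron atom B4 carries two fluorines and is bound to C3 and N5, N5 carries a methyl group and is doubly bonded to the methylene carbon C9, and C3 is bonded to C6, which is doubly bonded to the methylene end C1. For the pentafluorophenyl member the step is drawn as `C[N+:5]([B-:4](F)(F)[CH2:3][C:6](c1c(F)c(F)c(F)c(F)c1F)=[CH2:1])=[CH2:9]>>C[N:5]([B:4](F)F)[CH2:9][CH2:1][C:6](c1c(F)c(F)c(F)c(F)c1F)=[CH2:3]`. The 3-cyanophenyl member starts from `C=C(C[B-](F)(F)[N+](=C)C)c1cccc(C#N)c1`.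

The drawing can be read directly: C1-C9 forms, C3-B4 breaks, C1-C6 drops to a single bond, C6-C3 rises to a double bond and N5-C9 drops to a single bond. At the transition state the reacting atoms form a ring of six atoms, a chair in both members.

The one change stands on C6. C6 itself neither gains nor loses a neighbour; it stands next to C1, which gains a bond, and next to C3, which loses one. Two things are open. How high is the barrier with each group? And how do C1-C9 and C3-B4 stand at each transition state?

Energies are given in electronic energy at ωB97M-V/def2-TZVP//B3LYP-D3(BJ)/def2-SVP in the gas phase and a barrier is counted from the reactant at its lowest located minimum, unless something else is named. On the barrier, going from the 3-cyanophenyl member to the pentafluorophenyl member raises the barrier in electronic energy above the reactant at its lowest located minimum at ωB97M-V/def2-TZVP//B3LYP-D3(BJ)/def2-SVP in the gas phase by 2.2 kcal/mol, from 8.9 kcal/mol to 11.1 kcal/mol.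

By bond order is meant the Wiberg bond order in the IAO basis, by charge the IAO charge, at B3LYP-D3(BJ)/def2-SVP. C3 is one neighbour of the changed carbon. How far has C3-B4 come at the saddle point? In the calculation, C3-B4 has made 24% of its change in bond order at the transition state of the 3-cyanophenyl member, and C3-B4 has made 29% of its change in bond order at the transition state of the pentafluorophenyl member.

The other neighbour of C6 is C1, and C1-C9 is the bond that closes the ring. Set side by side, the two members are about the same in the share of its change in bond order that C1-C9 has made, the charge on C1, the charge on C3, the charge on B4 and the charge on C9, all at the transition state.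

How do the two bonds stand within the 3-cyanophenyl member? At the transition state of the 3-cyanophenyl member, C1-C9 is further along than C3-B4. Where on the path do the saddle points lie? The transition state is early in both members.

Where does the step end? The reaction energy in electronic energy between the reactant and the product, each at its lowest located minimum at ωB97M-V/def2-TZVP//B3LYP-D3(BJ)/def2-SVP in the gas phase for the 3-cyanophenyl member, -23.8 kcal/mol, and that for the pentafluorophenyl member, -23.2 kcal/mol, are about the same. Finally, for the two barriers, the barrier in electronic energy above the reactant at its lowest located minimum at B3LYP-D3(BJ)/def2-SVP in the gas phase for the 3-cyanophenyl member, 4.7 kcal/mol, is lower than that for the pentafluorophenyl member, 7.1 kcal/mol.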